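Let us begin with what the forecaster could see: the structures, the bonds that change, the level and the medium. It could see nothing of the calculation, and so it had to reason from the drawing alone.

On the board we have `C[S@@+:5]([CH2-:7])[C@H:9](C)[CH3:4]>>C[S:5][CH3:7].C[CH:9]=[CH2:4]`.

As drawn, from left to right, this step is an alpha',beta elimination of a free sulfonium ylide over five centres, the ylide carbon taking the beta hydrogen, giving an alkene and a sulfide.

Let us read the left side slowly. Sulfur S5 carries a formal positive charge and three carbons: a methyl group, the carbanion carbon C7 and C9 of the isopropyl group. C7 carries the formal negative charge. C9 is joined to C4, and H4 sits on C4. On the right stand the sulfide `C[S:5][CH3:7]` and the alkene `[CH2:4]=[CH:9]C`. The drawing asks that H4-C7 forms, H4-C4 breaks and C9-S5 breaks, while C4-C9 rises to a double bond.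

The forecaster pictured C7 reaching across to take H4 while C9-S5 breaks. The forecaster reasoned that this should be easy because the base would be an unstabilised carbanion held right next to the proton. The forecaster argued that a neutral sulfide should depart without charge separation. The forecaster thought the methyl group on C9 should help C9-S5 loosen. The forecaster assumed that the necessary geometry should be easily reached. The forecaster concluded that all of this should make the climb an easy one.

The forecaster expected a strongly downhill step because two neutral molecules would replace a zwitterion. The forecaster inferred that such a step should have an early transition state. The proton should then be only partly transferred at that point. The forecaster expected H4-C4 to be moderately stretched and H4-C7 to be still fairly long.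

Now we turn to the calculation and begin with the energies. Energies are given in electronic energy at ωB97M-V/def2-TZVP//B3LYP-D3(BJ)/def2-SVP in the gas phase, unless something else is named, and a barrier is counted from the minimum at the reactant end of the path.

Across the whole step, the calculation finds a reaction energy in electronic energy between the minima at the two ends of the path at ωB97M-V/def2-TZVP//B3LYP-D3(BJ)/def2-SVP in the gas phase that comes to -31.5 kcal/mol.

For the climb to the saddle point we have a barrier of 20.6 kcal/mol in electronic energy above the minimum at the reactant end of the path at ωB97M-V/def2-TZVP//B3LYP-D3(BJ)/def2-SVP in the gas phase.

The blind forecast of 17.0 kcal/mol for the barrier in electronic energy above the minimum at the reactant end of the path at ωB97M-V/def2-TZVP//B3LYP-D3(BJ)/def2-SVP in the gas phase was 3.6 kcal/mol too low.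

Next we take the bonds to H4, beginning with the one that breaks. The optimised structures have an H4-C4 distance of 1.10 Å at the reactant end of the path and an H4-C4 distance of 1.21 Å at the transition state.

The forecast of 1.28 Å for H4-C4 was 0.07 Å too long, which counts as a hit.

Now we look at the bond that forms. C7 ends up holding H4 with an H4-C7 distance of 1.10 Å at the product end of the path, and the saddle point has an H4-C7 distance of 1.72 Å at the transition state.

The forecast of 1.50 Å for H4-C7 was 0.22 Å too short.

The bond to sulfur comes next on the board, with a C9-S5 distance of 1.93 Å at the reactant end of the path and a C9-S5 distance of 2.39 Å at the transition state.

Let us put charges and bond orders beside these lengths. Bond orders are Wiberg bond orders in the IAO basis and charges are IAO charges, at B3LYP-D3(BJ)/def2-SVP.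

The ylide carbon C7 has -0.82 e on C7 at the reactant end of the path, against -0.65 e on C7 at the transition state. On sulfur S5 we read 0.72 e on S5 at the reactant end of the path, against 0.45 e on S5 at the transition state.

The saddle point itself has an H4-C7 bond order of 0.26, an H4-C4 bond order of 0.69 and a C9-S5 bond order of 0.41. Along the carbon chain it has a C4-C9 bond order of 1.24.

How far has each bond come by the saddle point? H4-C7 has made 26% of its change in bond order, and H4-C4 has made 27% of its change in bond order. C9-S5 has made 45% of its change in bond order. Comparing these, at the transition state, C9-S5 is further along than H4-C7. For the two bonds to H4 we can add that along the path H4-C4 and H4-C7 change together. Along the path the bonds change in one stage. On average the three forming and breaking bonds stand at 33% of their change in bond order at the transition state.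

The blind forecast that the transition state would be early holds: the transition state is early.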